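The ring of atoms in which the bonds change is the place to start, and the drawn reaction lays it out: `CC(=O)[CH:4]=[N+:1]=[N-:3].CC(=O)[C:9]#[CH:7]>>CC(=O)[C@@H:4]1[N:1]=[N:3][C:9](C(C)=O)=[CH:7]1`. Two small molecules stand on the left. One is a diazo ketone. C4 carries an acetyl group and one hydrogen, and it is joined to the chain of N1 and N3. As drawn, C4-N1 is a double bond, N1-N3 is a double bond, N1 bears a positive formal charge and N3 a negative one. The other molecule is a terminal alkyne. C7 carries a hydrogen, C9 carries the second acetyl group, and C7-C9 is a triple bond.

Now set the ends of the two partners against each other. The diazo unit has C4 at one end and N3 at the other, and the alkyne offers C7 and C9. On the right of the arrow, C4 is bonded to C7 and N3 is bonded to C9. Two bonds form in this step: C4-C7 and N3-C9. C4-N1 drops to a single bond, and C7-C9 drops to a double bond. At the saddle point the reacting atoms form a ring of five atoms, running C4, N1, N3, C9, C7 and back to C4.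

The formal charges on N1 and N3 are gone in the drawn product. Each acetyl group stays on the carbon where it began, one on C4 and one on C9. No hydrogen moves: C4 and C7 each keep theirs. C4 ends with four different neighbours, namely a hydrogen, the acetyl group, N1 and C7, and the drawing gives one mirror form of it.

How high is the barrier to closing this ring?

Each number in a solvent rests on single points at the gas-phase geometries, in electronic energy at B3LYP-D3(BJ)/def2-SVP, and is set against the gas phase; the barrier is counted from the complex of the two partners; up to 0.5 kcal/mol counts as about the same. The calculation finds a barrier of 17.2 kcal/mol in the gas phase. In the conductor-like model acetonitrile lowers the barrier by 0.6 kcal/mol and toluene lowers it by 0.3 kcal/mol: the second counts as about the same as in the gas phase. In SMD acetonitrile lowers the barrier by 1.0 kcal/mol and toluene lowers it by 0.6 kcal/mol. For each solvent the two continuum models, the conductor-like one and SMD, give barriers within 0.5 kcal/mol of each other. Charges are IAO charges. The labelled atoms are C4, N1 and N3 of the diazo unit and C7 and C9 of the alkyne, and at them C4-C7 and N3-C9 form, C4-N1 drops to a single bond and C7-C9 drops to a double bond. At the transition state the labelled atoms bear 0.19 e less charge, signs aside, than at the reactant end of the path. Of every 100 of the 7,221 steps computed alike whose labelled atoms bear over 0.10 e less charge, signs aside, at the transition state, acetonitrile in the conductor-like model lowers the barrier in 31, leaves it about the same in 37 and raises it in 32: this step is one of the 31 with the lower barrier; in SMD acetonitrile lowers this step's barrier.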